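Study note on one step. In `C[C:9](=O)[O:4]/[CH:5]=[CH:3]\[CH:1]=[N:6]\c1cccc([N+](=O)[O-])c1>>C[C:9](=O)[N:6](c1cccc([N+](=O)[O-])c1)/[CH:1]=[CH:3]\[CH:5]=[O:4]`, N6-C9 forms and O4-C9 breaks. The step drawn here, read from left to right, is a 1,5-shift of an acyl group from oxygen to nitrogen. Reading the left side along the chain: O4 carries the acetyl group and is bonded to C5, C5 is double-bonded to C3, C3 is bonded to C1, and C1 is double-bonded to N6, which carries the nitrophenyl ring. On the right side the acetyl group is bonded to N6. In the drawing, C1-C3 rises to a double bond and C5-O4 rises to a double bond. N6-C1 drops to a single bond, and C3-C5 drops to a single bond.

What is open: how high is the barrier of this step? How far does that figure move from one kind of energy to the next? And from where is it counted?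

Convention for these notes: what follows is electronic energy at ωB97M-V/def2-TZVP on geometries from B3LYP-D3(BJ)/def2-SVP in the gas phase wherever nothing else is named, with each barrier counted from the reactant at its lowest located minimum. Start with the bare electronic energy. For this saddle point, the calculation gives a barrier in electronic energy above the reactant at its lowest located minimum at ωB97M-V/def2-TZVP//B3LYP-D3(BJ)/def2-SVP in the gas phase that comes to 17.0 kcal/mol.

Zero-point energy is the vibrational energy that a molecule keeps even in its lowest vibrational state. With that term included, the step has a barrier in electronic energy with zero-point energy above the reactant at its lowest located minimum at ωB97M-V/def2-TZVP//B3LYP-D3(BJ)/def2-SVP in the gas phase that comes to 16.7 kcal/mol. Going from electronic energy to electronic energy with zero-point energy at B3LYP-D3(BJ)/def2-SVP in the gas phase moves the barrier, counted from the reactant at its lowest located minimum, by 0.2 kcal/mol, which counts as about the same.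

Next, the computed step shows a barrier in enthalpy above the reactant at its lowest located minimum at ωB97M-V/def2-TZVP//B3LYP-D3(BJ)/def2-SVP in the gas phase that comes to 16.0 kcal/mol. Going from electronic energy to enthalpy at B3LYP-D3(BJ)/def2-SVP in the gas phase moves the barrier, counted from the reactant at its lowest located minimum, by 1.0 kcal/mol, which counts as about the same.

Then free energy, with the low modes left harmonic. For this kind the step carries a barrier in free energy (harmonic, 1 atm) above the reactant at its lowest located minimum at ωB97M-V/def2-TZVP//B3LYP-D3(BJ)/def2-SVP in the gas phase that comes to 19.1 kcal/mol. Going from electronic energy to free energy (harmonic, 1 atm) at B3LYP-D3(BJ)/def2-SVP in the gas phase raises the barrier, counted from the reactant at its lowest located minimum, by 2.1 kcal/mol.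

What happens when the low modes get Grimme's treatment? The saddle point then carries a barrier in free energy (low modes after Grimme, 1 atm) above the reactant at its lowest located minimum at ωB97M-V/def2-TZVP//B3LYP-D3(BJ)/def2-SVP in the gas phase that comes to 18.2 kcal/mol. Going from electronic energy to free energy (low modes after Grimme, 1 atm) at B3LYP-D3(BJ)/def2-SVP in the gas phase raises the barrier, counted from the reactant at its lowest located minimum, by 1.2 kcal/mol.

The standard state is the last thing on this line. Harmonic modes again: the computed step has a barrier in free energy (harmonic, 1 M) above the reactant at its lowest located minimum at ωB97M-V/def2-TZVP//B3LYP-D3(BJ)/def2-SVP in the gas phase that comes to 19.1 kcal/mol. With the low modes after Grimme, the same saddle point has a barrier in free energy (low modes after Grimme, 1 M) above the reactant at its lowest located minimum at ωB97M-V/def2-TZVP//B3LYP-D3(BJ)/def2-SVP in the gas phase that comes to 18.2 kcal/mol.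

Now the starting point. Every figure so far counts from the reactant at its lowest located minimum. The minimum at the reactant end of the path is a starting point of its own. For this saddle point, the calculation finds a barrier in electronic energy above the minimum at the reactant end of the path at ωB97M-V/def2-TZVP//B3LYP-D3(BJ)/def2-SVP in the gas phase that comes to 12.2 kcal/mol.

Where does the step lead? The step shows a reaction energy of -2.1 kcal/mol in electronic energy between the minima at the two ends of the path at ωB97M-V/def2-TZVP//B3LYP-D3(BJ)/def2-SVP in the gas phase. The path shows a reaction energy of -3.3 kcal/mol in electronic energy between the minima at the two ends of the path at B3LYP-D3(BJ)/def2-SVP in the gas phase.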